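The bonds to be made and broken carry the atom labels of the reaction `c1ccc(-[c:1]2[n:4][n:9][n:8](-c3ccncc3)[n:2]2)cc1>>c1ccc([C:1]#[N+:2][N-:8]c2ccncc2)cc1.[N:4]#[N:9]`. The step drawn here, read from left to right, is a loss of dinitrogen from a 2,5-disubstituted tetrazole to a nitrile imine. The reactant `c1ccc(-[c:1]2[n:4][n:9][n:8](-c3ccncc3)[n:2]2)cc1` is a single molecule built around a five-membered ring of one carbon and four nitrogens. Around the ring the atoms run C1, N4, N9, N8, N2 and back to C1, so C1 has N4 and N2 as ring neighbours, while N8 has N9 and N2. Two ring atoms carry substituents. C1 bears a phenyl group through a carbon-carbon bond. N8 bears a pyridyl group, joined through the ring carbon para to the pyridine nitrogen. The substituted atoms C1 and N8 are separated by N2 on one side of the ring and by the pair N4 and N9 on the other. N2, N4 and N9 carry neither a substituent nor a hydrogen, and the reactant as drawn has no formal charges. Two ring bonds break: C1-N4 and N8-N9. These two cuts divide the ring into a two-atom piece, N4 and N9, and a three-atom piece, C1, N2 and N8. No bond forms between atoms that are apart in the reactant. The other two changes lie in bonds that the ring already holds, C1-N2 and N9-N4. The two-atom piece is dinitrogen, with N9-N4 drawn as a triple bond. The three-atom piece is the open chain of `[C:1](#[N+:2][N-:8]c1ccncc1)c1ccccc1`, in which C1 bears the phenyl group and a triple bond to N2, N2 has a formal positive charge, and N8, still bonded to the pyridyl group, has a formal negative charge. Counted from the reactant at its lowest located minimum; in this class one molecule passes through the saddle point; all at B3LYP-D3(BJ)/def2-SVP, geometries and harmonic frequencies too, as an ideal gas at 298.15 K and 1 atm. A Gibbs free energy of activation adds to the electronic barrier the changes in zero-point energy, thermal enthalpy and, times minus the temperature, entropy. The barrier goes from 36.9 kcal/mol in electronic energy to 32.0 kcal/mol in free energy: by -4.9 kcal/mol. The entropy term alone comes to -2.0 kcal/mol: a single molecule keeps its translation and nearly all its rotation on the way to the saddle point. Four in five of 197 counted reactions of the class show a correction from -5.0 kcal/mol to -4.1 kcal/mol, median -4.7 kcal/mol; here it lies inside that range. For a further reaction of the class: its electronic barrier less 4.7 kcal/mol, margin 0.6 kcal/mol: enough in at least four of five counted reactions. 36.9 kcal/mol less 4.7 kcal/mol leaves 32.2 kcal/mol; computed: 32.0 kcal/mol; the gap, 0.2 kcal/mol, lies inside the margin.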